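`C[C:8](=[O:5])[N:2](c1ccncc1)[Si:4](C)(C)C`

I look first at what sits on the reacting atoms. N2 carries three groups: a trimethylsilyl group through Si4, a pyridyl ring and the acetyl carbon C8. C8 carries a methyl group and a double bond to O5. O5 has no other partner. Si4 stands three bonds from O5 along the chain through N2 and C8. Here is the step: `C[C:8](=[O:5])[N:2](c1ccncc1)[Si:4](C)(C)C>>C/[C:8]([O:5][Si:4](C)(C)C)=[N:2]\c1ccncc1`.

The step drawn here, read from left to right, is a 1,3-shift of a silyl group from nitrogen to oxygen.

I read the changes off the two sides. The bond Si4-O5 forms. The bond Si4-N2 breaks. N2-C8 rises to a double bond. C8-O5 drops to a single bond. Si4 keeps its three methyl groups, and the pyridyl ring stays on N2.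

I have no number yet. I follow the forecaster's reasoning. The forecaster pictured silicon as five-coordinate between N2 and O5. It reasoned that silicon would tolerate such coordination well. It reasoned that the migrating group would stay bonded throughout and that no charge separation would be needed. The forecaster expected some cost from the cyclic arrangement and from partial loss of the amide's stabilisation.

Now the two sides. The forecaster reasoned that a stronger bond from silicon to oxygen would favour the imidate. It expected the amide to resist through its own strong stabilisation. It thought the pyridine ring would push the balance somewhat toward the imidate. The forecaster concluded that the two isomers should lie close in energy with the imidate slightly below the amide.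

Now I need the height of the climb. Unless something else is named, an energy here is an electronic energy at ωB97M-V/def2-TZVP on geometries from B3LYP-D3(BJ)/def2-SVP in the gas phase, and a barrier is counted from the reactant at its lowest located minimum. For this step the calculation gives a barrier in electronic energy above the reactant at its lowest located minimum at ωB97M-V/def2-TZVP//B3LYP-D3(BJ)/def2-SVP in the gas phase that comes to 15.2 kcal/mol. The blind forecast of 22.0 kcal/mol for the barrier in electronic energy above the reactant at its lowest located minimum at ωB97M-V/def2-TZVP//B3LYP-D3(BJ)/def2-SVP in the gas phase was 6.8 kcal/mol too high.

Next I ask where the count starts. The minimum at the reactant end of the path is a starting point of its own. Counted from there, I get a barrier in electronic energy above the minimum at the reactant end of the path at ωB97M-V/def2-TZVP//B3LYP-D3(BJ)/def2-SVP in the gas phase that comes to 15.2 kcal/mol.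

Now I keep the geometries and change the level. With the saddle point and the minima on both sides kept as optimised at B3LYP-D3(BJ)/def2-SVP, the barrier in electronic energy above the reactant at its lowest located minimum in the gas phase comes to 16.7 kcal/mol at B3LYP-D3(BJ)/def2-SVP, 14.1 kcal/mol at B3LYP/6-31G(d), 16.4 kcal/mol at B3LYP-D3(BJ)/def2-TZVP, 18.0 kcal/mol at M06-2X/6-311+G(d,p) and 15.2 kcal/mol at ωB97M-V/def2-TZVP. I take the shifts one by one. Set against B3LYP-D3(BJ)/def2-SVP, B3LYP/6-31G(d)//B3LYP-D3(BJ)/def2-SVP lowers the barrier, counted from the reactant at its lowest located minimum, by 2.6 kcal/mol, both in electronic energy in the gas phase. Then, set against B3LYP-D3(BJ)/def2-SVP, B3LYP-D3(BJ)/def2-TZVP//B3LYP-D3(BJ)/def2-SVP moves the barrier, counted from the reactant at its lowest located minimum, by 0.3 kcal/mol, which counts as about the same, both in electronic energy in the gas phase. And set against B3LYP-D3(BJ)/def2-SVP, M06-2X/6-311+G(d,p)//B3LYP-D3(BJ)/def2-SVP raises the barrier, counted from the reactant at its lowest located minimum, by 1.3 kcal/mol, both in electronic energy in the gas phase.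

I add a continuum medium. Going from the gas phase to a conductor-like polarizable continuum model of acetonitrile at B3LYP-D3(BJ)/def2-SVP, in electronic energy, moves the barrier, counted from the reactant at its lowest located minimum, by 0.7 kcal/mol, which counts as about the same. With the other model of that solvent, going from the gas phase to the SMD (solvation model based on density) continuum model of acetonitrile at B3LYP-D3(BJ)/def2-SVP, in electronic energy, moves the barrier, counted from the reactant at its lowest located minimum, by 0.1 kcal/mol, which counts as about the same. Now a second solvent. Going from the gas phase to a conductor-like polarizable continuum model of toluene at B3LYP-D3(BJ)/def2-SVP, in electronic energy, moves the barrier, counted from the reactant at its lowest located minimum, by 0.3 kcal/mol, which counts as about the same. For its other model, going from the gas phase to the SMD (solvation model based on density) continuum model of toluene at B3LYP-D3(BJ)/def2-SVP, in electronic energy, moves the barrier, counted from the reactant at its lowest located minimum, by 0.1 kcal/mol, which counts as about the same.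

Where does the step lead? The step shows a reaction energy of 0.7 kcal/mol in electronic energy between the minima at the two ends of the path at B3LYP-D3(BJ)/def2-SVP in the gas phase. The path ends with a reaction energy of -0.8 kcal/mol in electronic energy between the minima at the two ends of the path at ωB97M-V/def2-TZVP//B3LYP-D3(BJ)/def2-SVP in the gas phase. The two sides show a reaction energy of -0.8 kcal/mol in electronic energy between the separate, relaxed molecules of the two sides at ωB97M-V/def2-TZVP//B3LYP-D3(BJ)/def2-SVP in the gas phase. The blind forecast of -2.0 kcal/mol for the reaction energy in electronic energy between the separate, relaxed molecules of the two sides at ωB97M-V/def2-TZVP//B3LYP-D3(BJ)/def2-SVP in the gas phase was 1.2 kcal/mol too low, which counts as a hit.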